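Bonds to make or cut down in `CC[C:6](C)=[C:7]=O.CC[C:8](C)=[C:3]=O>>CC[C@@:6]1(C)[C:7](=O)[C@:8](C)(CC)[C:3]1=O`, by label: C6-C3, C7-C8, C6-C7 and C8-C3. The step drawn here, read from left to right, is a [2+2] cycloaddition of two ketenes to a cyclobutane-1,3-dione. Left of the arrow stands the same molecule twice, a ketene with an ethyl group and a methyl group on its substituted carbon. In one copy that substituted carbon is C6, doubly bonded to C7, and C7 is doubly bonded to oxygen. In the other copy C8 is the substituted carbon and C3 the carbon that carries oxygen, connected in the same way. Right of the arrow stands a single molecule, `CC[C@:6]1(C)[C:3](=O)[C@@:8](C)(CC)[C:7]1=O`, built on a four-membered carbon ring. C6-C3 forms, joining the substituted carbon of one copy to the oxygen-bearing carbon of the other. C7-C8 forms, making the second such link. C6-C7 drops to a single bond, and C8-C3 drops to a single bond. In the ring, the carbonyl carbons C7 and C3 alternate with C6 and C8. C6 and C8 each end with four carbon neighbours: two in the ring, plus the methyl and ethyl carbons. The product's drawing marks a configuration at both of these atoms. One set of geometries, optimised at B3LYP-D3(BJ)/def2-SVP, serves both levels; a reaction energy is the difference between the separate, relaxed molecules of the two sides; the comparison is of electronic energies in the gas phase. From B3LYP/def2-SVP to B3LYP-D3(BJ)/def2-SVP this step's reaction energy goes from -24.3 kcal/mol to -33.7 kcal/mol, a shift of -9.4 kcal/mol. For this class (52 counted steps), the shift has a median of -7.3 kcal/mol, eight of ten from -7.9 kcal/mol to -5.2 kcal/mol; this step is among those counted and lies under that span. With a further step of this class in hand, the estimate of the reaction energy at B3LYP-D3(BJ)/def2-SVP is the value at B3LYP/def2-SVP less 7.3 kcal/mol, allowing 2.1 kcal/mol, that span's farthest reach from its median; what the margin covers is the shift's spread among the counted steps, not the error of either level. Applied to this step, the rule turns -24.3 kcal/mol into -31.6 kcal/mol (less 7.3 kcal/mol); the calculation at B3LYP-D3(BJ)/def2-SVP has -33.7 kcal/mol, 2.1 kcal/mol away, inside the margin; since the margin is the span's longer side, a step beyond the end nearer the median can still lie inside it.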